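`COC(=O)OC/[C:1]([CH2:7]OC(=O)OC)=[O+:8]/[O-:4]`

Start with what the drawing shows and trust nothing else yet. C1 carries two substituents, and each is a methylene group whose carbon bears the oxygen of a methyl carbonate. One of those methylene carbons is labelled C7, and H7 is one of its two hydrogens. The other substituent carries no labels and is drawn alike on both sides. C1 is double-bonded to O8, which bears a formal positive charge, and O8 is bonded to O4, which bears a formal negative charge. The step as drawn is `COC(=O)OC/[C:1]([CH2:7]OC(=O)OC)=[O+:8]/[O-:4]>>COC(=O)OC/[C:1](=[CH:7]\OC(=O)OC)[O:8][OH:4]`.

As drawn, from left to right, this step is a 1,4-shift of a hydrogen from the syn alkyl group of a carbonyl oxide to its end oxygen.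

Compare the two sides atom by atom. H7 sits on C7 on the left and on O4 on the right, so H7-C7 breaks and H7-O4 forms. In the same step C7-C1 rises to a double bond and C1-O8 drops to a single bond. In the product C7 bears one hydrogen, its carbonate oxygen and the double bond to C1, while the chain from C1 runs through O8 to O4 and stops at H7. Neither O8 nor O4 carries a formal charge there. That much is bookkeeping from the drawing.

The numbers need a convention: unless something else is named, an energy here is an electronic energy at B3LYP-D3(BJ)/def2-SVP in the gas phase, and a barrier is counted from the minimum at the reactant end of the path. For the bonds, the bond orders are of Wiberg's kind, in the IAO basis.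

Take H7 itself: what are its distances to O4 and C7 near the start? On the computed path, 1% into the stretch of the path in which the bonds change, the electronic energy at B3LYP-D3(BJ)/def2-SVP in the gas phase stands at 4.8 kcal/mol above the minimum at the reactant end of the path; H7-O4 is 1.90 Å long (bond order 0.06), H7-C7 is 1.11 Å long (0.84).

Where does the transition state lie? The transition state comes at 37% of the stretch of the path in which the bonds change.

And how high does it stand? The calculation finds a 16.7 kcal/mol barrier in electronic energy above the minimum at the reactant end of the path at B3LYP-D3(BJ)/def2-SVP in the gas phase, and right beside it a 16.9 kcal/mol barrier in electronic energy above the minimum at the reactant end of the path at ωB97M-V/def2-TZVP//B3LYP-D3(BJ)/def2-SVP in the gas phase.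

How far have H7-O4 and H7-C7 come at that saddle point? The two forming and breaking bonds have made 45% of their change in bond order at the transition state, on average: by that measure (under 40% early, over 60% late) it is central; where it lies on the way, in per cent of the stretch, is another measure. The path runs in one stage.

One suspicion remains about H7. Does it sit on O4 by now, and what is left of H7-C7? Along the path, 95% into the stretch of the path in which the bonds change, the electronic energy at B3LYP-D3(BJ)/def2-SVP in the gas phase stands at 4.7 kcal/mol below the minimum at the reactant end of the path; H7-O4 is 0.99 Å long (bond order 0.80), H7-C7 is 1.99 Å long (0.05).

Careful: the point at 95% of that stretch is not the path's end: its energy stands 9.1 kcal/mol above the minimum at the product end of the path. The step has a reaction energy in electronic energy between the minima at the two ends of the path at B3LYP-D3(BJ)/def2-SVP in the gas phase that comes to -13.8 kcal/mol.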